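`C[C@H:7]([O:5]N)[C@@:1](C)(O)[NH2:4]`

Which bonds have to be made and broken between C1, C7, N4 and O5 in `C[C@H:7]([O:5]N)[C@@:1](C)(O)[NH2:4]>>C[C@@H:7]([NH2:4])[C@:1](C)(O)[O:5]N`? The class of this step gathers steps that start from one molecule, drawn from two public data sets and recomputed alike, in each of which, as here, a carbon-nitrogen bond forms, a carbon-oxygen bond forms, a carbon-nitrogen bond breaks and a carbon-oxygen bond breaks. In the steps of one class the same bonds change and the same ones share an atom; the members have at most 10 non-hydrogen atoms.

What does the reactant look like at these atoms? It is an open-chain molecule with no ring, and its two reacting carbons, C1 and C7, are bonded to each other. C7 bears a methyl group, a hydrogen and O5. O5 is bonded to C7 on one side and to a terminal amino nitrogen on the other. C1 bears a methyl group, a hydroxyl group and N4, which is an amino nitrogen. Both C1 and C7 are drawn as stereocentres.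

Which partners change? C7-N4 forms and C7-O5 breaks at one carbon, while C1-O5 forms and C1-N4 breaks at the other. N4 and O5 trade carbons in a single step.

What shape does the saddle point have? There, the reacting atoms C7, N4, C1 and O5 form a ring of four atoms.

What is new in the product? C7 now bears N4 as an amino group and has no oxygen on it. C1 now bears two oxygens, the hydroxyl oxygen and O5, and has no nitrogen directly on it.

Electronic energies in the gas phase, barriers from the minimum at the reactant end of the path; both levels on geometries from B3LYP-D3(BJ)/def2-SVP.

This step's barrier is 86.5 kcal/mol at B3LYP/def2-SVP and 86.7 kcal/mol at B3LYP-D3(BJ)/def2-SVP: it moves by +0.2 kcal/mol. Of its class 107 steps are computed alike: for them that move has a median of -0.2 kcal/mol, and eight of ten lie between -0.8 kcal/mol and +0.3 kcal/mol: this step lies inside that span. The class's median move is small, -0.2 kcal/mol, so it is the allowance that counts; for a next step of this class computed alike, add the class's median to its barrier at B3LYP/def2-SVP and allow 0.6 kcal/mol either way for the barrier at B3LYP-D3(BJ)/def2-SVP: eight of ten or more of the counted steps lay inside. If nothing is added, this step's barrier at B3LYP/def2-SVP is 0.2 kcal/mol off the one at B3LYP-D3(BJ)/def2-SVP; with the median added the sum reads 86.3 kcal/mol and misses by 0.4 kcal/mol: within the allowance; here the barrier at B3LYP/def2-SVP taken as it is lies nearer than the sum. This step belongs to the 107 steps counted.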